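`FC(F)(F)[C:5]([CH:1]=[CH2:2])=[CH2:7].COC(=O)[C:9](Cl)=[CH2:4]>>COC(=O)[C@@:9]1(Cl)[CH2:7][C:5](C(F)(F)F)=[CH:1][CH2:2][CH2:4]1`

`C[C:5]([CH:1]=[CH2:2])=[CH2:7].COC(=O)[C:9](Cl)=[CH2:4]>>COC(=O)[C@@:9]1(Cl)[CH2:7][C:5](C)=[CH:1][CH2:2][CH2:4]1`

The two reactions drawn here belong to one class: read from left to right, each is a Diels-Alder reaction.

The dienophile is the same in both reactions: a methyl acrylate with a chlorine atom on C9, the carbon that also carries the ester group, and a methylene end at C4. The diene frame is the same too, four carbons in a row, C2, C1, C5 and C7, with methylene ends at C2 and C7. In the trifluoromethyl member the diene carries a trifluoromethyl group on C5. In the methyl member it carries a methyl group on that same carbon, and this diene is isoprene. That group is the one change between the two drawings.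

In both reactions two new carbon-carbon bonds form, C2-C4 and C7-C9. C4-C9, C2-C1 and C5-C7 each drop to a single bond, and C1-C5 rises to a double bond. The chlorine and the ester group stay on C9 throughout.

C5 forms neither of the new bonds. It is an inner carbon of the diene, directly bonded to C7, one end of the new bond C7-C9, and the changed group sits on it, next to that reacting end. Each product is a cyclohexene, a six-membered ring of C9, C7, C5, C1, C2 and C4. The changed group stands on the alkene carbon C5, and the methylene C7 lies between it and C9, which holds the chlorine and the ester group.

One set of geometries, from the gas phase, serves both media; at 1.0 kcal/mol or less a gap counts as too close to call; either member's barrier starts from the separated molecules; all barriers here are electronic energies from one level, B3LYP-D3(BJ)/def2-SVP.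

The trifluoromethyl member comes to a barrier of 7.1 kcal/mol in the gas phase, the methyl member to one of 9.0 kcal/mol: the two lie 1.9 kcal/mol apart, and the trifluoromethyl member has the lower barrier.

The trifluoromethyl member's barrier stands at 7.0 kcal/mol and the methyl member's at 9.2 kcal/mol in a conductor-like polarizable continuum model of acetonitrile: the trifluoromethyl member has the lower one, by 2.2 kcal/mol.

Set against the gas phase, the conductor-like model of acetonitrile moves the trifluoromethyl member's barrier by -0.1 kcal/mol and the methyl member's by +0.2 kcal/mol; the gap between the two, counted as the methyl member's barrier less the trifluoromethyl member's, changes from +1.9 kcal/mol to +2.2 kcal/mol, by 0.3 kcal/mol.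

With 3,459 pairs of 3,704 reactions of this class counted, by size, the median move is 0.8 kcal/mol for a barrier and 0.4 kcal/mol for a gap, and eight gaps of ten move by 1.0 kcal/mol or less; the order that is called in the gas phase, in 2,014 pairs, stands in the conductor-like model of acetonitrile in 1,714, is turned round in 3 and is too close to call in 297; the count holds this pair too.

Turning to a further pair of the class, the gap in the conductor-like model of acetonitrile is usually found within 1.0 kcal/mol of the gap in the gas phase; a barrier by itself moves by 0.8 kcal/mol in the median, at least twice as far as a gap (0.4 kcal/mol); these numbers are on the change of medium alone, not on how true the continuum model is.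

This pair's own move of the gap, 0.3 kcal/mol, lies within the 1.0 kcal/mol of eight in ten; and the order stands: the lower barrier is the trifluoromethyl member's in the gas phase and in the conductor-like model of acetonitrile.

How often such an estimate holds was counted on some computed cases of the class; for further cases it may hold less often.

With the geometries unchanged, a better level, ωB97M-V/def2-TZVP, gives gas-phase barriers of 15.1 kcal/mol for the trifluoromethyl member and 16.9 kcal/mol for the methyl member.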